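Question: how can the barrier of the addition of `C=CN` to `C/C=C\N` be estimated from related reactions, and how does that estimate compare with the calculation?

Two bonds form and one breaks, and which other reactions change the same bonds? To see what has to be looked for, read the labelled reaction `C/[CH:9]=[CH:1]\N.C=[CH:2][NH2:3]>>C=[CH:2][C@@H:9](C)[CH:1](N)[NH2:3]`. In the reactant `C/[CH:9]=[CH:1]\N` the carbon C9 carries a methyl group and is doubly bonded to C1, which carries an amino group. In the reactant `C=[CH:2][NH2:3]` the nitrogen N3 sits on the vinyl carbon C2. In the product `C=[CH:2][C@@H:9](C)[CH:1](N)[NH2:3]` the vinyl carbon C2 is attached to C9, and N3 has moved to C1, which now bears two amino groups. So C9-C2 forms, C1-N3 forms, and N3-C2 breaks. The bond C1-C9 drops to a single bond. The reacting atoms C9, C2, N3 and C1 make a ring of four atoms at the transition state.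

How high is the climb through that ring? A convention comes before the energies: unless something else is named, an energy here is an electronic energy at ωB97M-V/def2-TZVP on geometries from B3LYP-D3(BJ)/def2-SVP in the gas phase, and a barrier is counted from the complex of the two partners. For this reaction the calculation finds a barrier of 63.4 kcal/mol in electronic energy above the complex of the two partners at ωB97M-V/def2-TZVP//B3LYP-D3(BJ)/def2-SVP in the gas phase. Across the whole path the result is a reaction energy of -12.6 kcal/mol in electronic energy between the minima at the two ends of the path at ωB97M-V/def2-TZVP//B3LYP-D3(BJ)/def2-SVP in the gas phase.

Now the opening question can be taken up. The class is defined by the bonds that form, break and change their bond order (C9-C2 and C1-N3 form, N3-C2 breaks, and C1-C9 changes its bond order), by two reactant molecules and by the RGD1 data set, computed anew at B3LYP-D3(BJ)/def2-SVP; nothing else is shared by rule. The numbers of the class are counted over 47 of the reactions of this class from the RGD1 data set that we have computed anew, each with a path of our own that joins its two ends. The anchor taken from these reactions is a median barrier of the class of 56.5 kcal/mol in electronic energy above the complex of the two partners. Toward the bottom of the spread stands a 10th-percentile barrier of the class of 45.6 kcal/mol.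

What does the card say when this reaction is kept out of the count? In that test, the class card's estimate of 56.4 kcal/mol for the barrier in electronic energy above the complex of the two partners at ωB97M-V/def2-TZVP//B3LYP-D3(BJ)/def2-SVP in the gas phase, made without this reaction, came out 7.0 kcal/mol too low. How reliable is such an estimate over the whole set? The same test, repeated through the set, yields a mean absolute error of 7.3 kcal/mol for the card's own estimate of the barrier in electronic energy (the median of the other members), each member left out in turn, and for 15% of the members the left-out estimate lies within two kcal/mol of the calculated barrier.

The lengths of the three bonds can be treated in the same way. The transition states of the set show a median C9-C2 length of 1.78 Å at the transition states of the class, a 10th-percentile C1-N3 length of 1.61 Å and a median N3-C2 length of 1.54 Å. The optimised saddle point of this reaction has C9-C2 at 1.66 Å and C1-N3 at 1.91 Å and N3-C2 at 1.54 Å at the transition state. For the new carbon-carbon bond, the class card's estimate of 1.80 Å for C9-C2 at the transition state, made without this reaction, came out 0.14 Å too long. For the new bond to nitrogen, the class card's estimate of 2.02 Å for C1-N3 at the transition state, made without this reaction, came out 0.11 Å too long. For the bond that breaks, the class card's estimate of 1.54 Å for N3-C2 at the transition state, made without this reaction, came out exactly right.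

How far has the change come in the three bonds at that point? As a convention, bond orders are Wiberg bond orders in the IAO basis, at B3LYP-D3(BJ)/def2-SVP. Of the two new bonds, at the transition state, C1-N3 is less advanced than C9-C2. Against the breaking bond, at the transition state, C1-N3 is further along than N3-C2.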